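Two new bonds have to be made in `C[C:8](C)=[S+:5][O-:4].COC(=O)OC[C:2]#[CH:9]>>COC(=O)OC[C:2]1=[CH:9][C:8](C)(C)[S:5][O:4]1`. C8-C9 closes between the carbon of the sulfur-carbon double bond and the terminal alkyne carbon, which carries the hydrogen; O4-C2 closes between the oxygen and the alkyne carbon that carries the side chain. As drawn, no bond has to be broken outright. C8-S5 drops to a single bond, and C9-C2, a triple bond in the alkyne, stands as a double bond in the product. The ring of the product holds five atoms: C2, C9, C8, S5 and O4. The two methyl groups stay on C8, and the side chain stays on C2.

As drawn, from left to right, this step is a 1,3-dipolar cycloaddition of a sulfine (a thiocarbonyl oxide) to an alkyne.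

How high is the barrier to this ring closure? From which starting point is that height counted, and how far does the figure move when the same optimised structures are taken to other levels of theory?

Here the level is ωB97M-V/def2-TZVP//B3LYP-D3(BJ)/def2-SVP in the gas phase, energies are told in electronic energy and a barrier is measured from the separated molecules, save where something else is named. Between the two partners and the ring, the calculation finds a barrier that comes to 20.8 kcal/mol in electronic energy above the separated molecules at ωB97M-V/def2-TZVP//B3LYP-D3(BJ)/def2-SVP in the gas phase.

The separated molecules are one starting point. The two partners also form a complex, and this minimum at the reactant end of the path is a starting point of its own. For the same saddle point, the count from there gives a barrier that comes to 26.1 kcal/mol in electronic energy above the complex of the two partners at ωB97M-V/def2-TZVP//B3LYP-D3(BJ)/def2-SVP in the gas phase.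

The distance between the two starting points can also be stated at the level on which the structures were optimised. Counted from the complex of the two partners the barrier in electronic energy at B3LYP-D3(BJ)/def2-SVP in the gas phase is 7.7 kcal/mol higher than counted from the separated molecules. One caution: in a basis of this size each partner borrows the other's basis functions once the two are close, which lowers the complex and the transition state by a few kcal/mol against the separated molecules (basis-set superposition).

The remaining question concerns the level of theory: the structures stay untouched, and only the energy is taken again. With the saddle point and the minima on both sides kept as optimised at B3LYP-D3(BJ)/def2-SVP, the barrier in electronic energy above the separated molecules in the gas phase comes to 11.1 kcal/mol at B3LYP-D3(BJ)/def2-SVP, 18.8 kcal/mol at B3LYP-D3(BJ)/def2-TZVP, 10.6 kcal/mol at PBE0-D3(BJ)/def2-SVP, 17.7 kcal/mol at PBE0-D3(BJ)/def2-TZVP and 20.8 kcal/mol at ωB97M-V/def2-TZVP. Each of these values can be set against the one at the level of the geometry. Within one functional, in electronic energy in the gas phase, the change from B3LYP-D3(BJ)/def2-SVP to B3LYP-D3(BJ)/def2-TZVP//B3LYP-D3(BJ)/def2-SVP raises the barrier, counted from the separated molecules, by 7.7 kcal/mol. On the same structures, in electronic energy in the gas phase, the change from B3LYP-D3(BJ)/def2-SVP to PBE0-D3(BJ)/def2-SVP//B3LYP-D3(BJ)/def2-SVP moves the barrier, counted from the separated molecules, by 0.5 kcal/mol: the two values count as about the same. Last in this comparison, in electronic energy in the gas phase, the change from B3LYP-D3(BJ)/def2-SVP to PBE0-D3(BJ)/def2-TZVP//B3LYP-D3(BJ)/def2-SVP raises the barrier, counted from the separated molecules, by 6.6 kcal/mol.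

Where the step leads is a matter of the far end of the path. The ring closure shows a -54.5 kcal/mol reaction energy in electronic energy between the minima at the two ends of the path at B3LYP-D3(BJ)/def2-SVP in the gas phase. The step has a -45.7 kcal/mol reaction energy in electronic energy between the minima at the two ends of the path at ωB97M-V/def2-TZVP//B3LYP-D3(BJ)/def2-SVP in the gas phase.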